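A: Begin with `Cc1n[o:1][c:7](-[c:9]2[c:5]([O:3]C)ccc[c:10]2[O:4]C)[c:8]1[NH:6][C:2](=O)NCc1ccc(OC2CCOCC2)nc1`, case A. At the far end sits an oxane ring, and the ether oxygen on it leads to a pyridine ring. From that ring a methylene group carries us to a urea, whose carbonyl carbon C2 joins N6. That nitrogen holds H6 and stands on C8 of an isoxazole ring. Next along the ring is C7, bonded to the ring oxygen O1, and C9-C7 hands us over to a benzene ring.

B: The origin of the coordinates and energies is the neural network potential OrbMol v2. The second drawing is `COc1ccc(S(=O)(=O)[NH:17][c:14]2ccc[n:12][c:16]2-[c:18]2[c:19]([O:15]C)ccc[c:20]2[O:13]C)cc1`, case B. Start at its methoxy end: a benzene ring leads across to a sulfonyl group, and that group joins a nitrogen holding H17. This nitrogen stands on C14 of a pyridine ring. C16 is bonded to C14 and to N12, and C16-C18 reaches a benzene ring.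

A: What do the two moving parts share?

B: In each the step is the passage of two joined aromatic rings through one plane. The benzene ring is drawn alike in both, while the partner ring is an isoxazole in case A and a pyridine in case B. Each partner ring also carries a nitrogen with a hydrogen on it, from a urea in case A and from a sulfonyl group in case B.

A: Which atoms flank each axis?

B: Of the four atoms beside the axis of case A, C5 bears a methoxy group, C10 bears a methoxy group, O1 is bare and C8 bears a nitrogen substituent. Around C16-C18 of case B, N12 is bare, C14 bears a nitrogen substituent, C19 bears a methoxy group and C20 bears a methoxy group.

A: Turn the rings through the plane: which atoms must pass each other?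

B: In the flat form of case A C10 lines up with O1, and C5 with C8. In the flat form of case B C14 lines up with C19, and N12 with C20.

A: Case A first. How far do its rings turn?

B: At the top the angle between the two ring planes of case A comes to 12°; it is about 60° at the outset and about 60° at the finish. The dihedral angle C10-C9-C7-C8 of case A measures 171° at the top.

A: What do the bond and its angle do?

B: C9-C7 of case A is 1.47 Å at the outset, 1.49 Å at the top and 1.47 Å at the finish. The angle C9-C7-C8 of case A is 130° at the outset, 139° at the top and 131° at the finish.

A: Which atoms meet on each edge?

B: On the edge where C10 of case A faces O1, the closest contact at the top is O4···O1 at 2.44 Å. On the edge where C5 of case A faces C8, the closest contact at the top is O3···H6 at 2.15 Å.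

A: Where does H6 travel?

B: At the top H6···O3 of case A comes to 2.1 Å; it is 2.4 Å at the outset and 3.4 Å at the finish. A turn about C8-N6 of case A comes with the motion.

A: What does all that cost?

B: Gas-phase electronic energy is meant, counted from the starting form. The turn needs a climb of 10.2 kcal/mol to the saddle point for case A. A single starting conformer stands behind each barrier. The step of case A ends 1.9 kcal/mol above its start. The energy profile also gives a barrier of 8.3 kcal/mol for the way back of case A. The potential aims to copy ωB97M-V/def2-TZVPD.

A: Now case B. What angle do its rings reach?

B: The twist about C16-C18 of case B is about 60° at the outset, 7° at the top and about 60° at the finish. The torsion angle C14-C16-C18-C20 of case B measures -178° at the top.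

A: And its axis, with the angle beside it?

B: At the outset C16-C18 of case B is 1.49 Å, at the top 1.52 Å, at the finish 1.49 Å. The angle C16-C18-C20 of case B is 122° at the outset, 119° at the top and 119° at the finish.

A: Who meets whom as the rings pass?

B: At the top, where C14 of case B meets C19, H17···O15 is down to 1.71 Å. At the top, where N12 of case B meets C20, N12···O13 is down to 2.47 Å.

A: Does H17 leave one methoxy oxygen for the other?

B: The distance H17···O13 of case B reads 5.3 Å at the top, against 2.1 Å at the outset and 4.5 Å at the finish. H17···O15 of case B moves from 4.5 Å through 1.7 Å at the top to 2.1 Å.

A: And the energy?

B: The same kind of turn costs a 24.1 kcal/mol barrier for case B. A single saddle point was found for each molecule, and others may exist. End minus start of case B is 0.0 kcal/mol, too little to call one the lower.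

A: Which climb is higher?

B: The barrier of case B is 13.9 kcal/mol higher than that of case A.

A: Can we pin that gap on the axis?

B: These are different molecules, so a gap in barrier need not come from the axis alone.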